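`[H]/N=[C:8](N)\[CH:9]=[N:6]\[H]`

I start with what is drawn. C8 carries an amino group and a doubly bonded nitrogen with one hydrogen on it. Its neighbour C9 carries one hydrogen and a double bond to N6, and N6 carries one hydrogen of its own. The step as drawn is `[H]/N=[C:8](N)\[CH:9]=[N:6]\[H]>>[H]/N=[C:8](N)\[NH+:6]=[C-:9]\[H]`.

I read across the arrow. C8-N6 forms. C8-C9 breaks. That is one bond made and one lost, so C8 ends up on N6 and C9 is left at the far end. Each hydrogen stays on its atom. The amino group stays on C8. The product has a formal positive charge on N6 and a formal negative charge on C9, and the reactant has no formal charges. I commit to that picture of the change.

The saddle point and the minima on both sides were optimised at B3LYP-D3(BJ)/def2-SVP. The other two levels are single points on those geometries. So I have two questions. How high is this saddle point? How far does that number differ from level to level?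

Energies are given in electronic energy at B3LYP-D3(BJ)/def2-SVP in the gas phase, unless something else is named, and a barrier is counted from the minimum at the reactant end of the path. I begin with the level that found the saddle point, and the calculation finds a barrier of 83.1 kcal/mol in electronic energy above the minimum at the reactant end of the path at B3LYP-D3(BJ)/def2-SVP in the gas phase. I take the next single point and write down a barrier of 82.2 kcal/mol in electronic energy above the minimum at the reactant end of the path at M06-2X/def2-TZVP//B3LYP-D3(BJ)/def2-SVP in the gas phase. The remaining single point brings a barrier of 82.9 kcal/mol in electronic energy above the minimum at the reactant end of the path at ωB97M-V/def2-TZVP//B3LYP-D3(BJ)/def2-SVP in the gas phase.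

Now the two ends of the path, in the same order of levels. I begin with a reaction energy in electronic energy between the minima at the two ends of the path at B3LYP-D3(BJ)/def2-SVP in the gas phase that comes to 37.0 kcal/mol. Next I note a reaction energy in electronic energy between the minima at the two ends of the path at M06-2X/def2-TZVP//B3LYP-D3(BJ)/def2-SVP in the gas phase that comes to 36.9 kcal/mol. Then I note a reaction energy in electronic energy between the minima at the two ends of the path at ωB97M-V/def2-TZVP//B3LYP-D3(BJ)/def2-SVP in the gas phase that comes to 36.7 kcal/mol.

Back to the saddle point. I set each single-point barrier against the level of the optimisation, one at a time. Going from B3LYP-D3(BJ)/def2-SVP to M06-2X/def2-TZVP//B3LYP-D3(BJ)/def2-SVP, in electronic energy in the gas phase, moves the barrier, counted from the minimum at the reactant end of the path, by 0.9 kcal/mol, which counts as about the same. I turn to the remaining level. Going from B3LYP-D3(BJ)/def2-SVP to ωB97M-V/def2-TZVP//B3LYP-D3(BJ)/def2-SVP, in electronic energy in the gas phase, moves the barrier, counted from the minimum at the reactant end of the path, by 0.2 kcal/mol, which counts as about the same.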